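`CO[C@@H]1[C@@H](C=O)[C@H:5]2[CH:4]=[N:2][C@:7]1(C)[N:3]=[N:8]2`

The bonds to read are C7-N3 and N8-C5, in `CO[C@@H]1[C@@H](C=O)[C@H:5]2[CH:4]=[N:2][C@:7]1(C)[N:3]=[N:8]2>>CO[C@@H]1[C@@H](C=O)[CH:5]=[CH:4][N:2]=[C:7]1C.[N:8]#[N:3]`. The step drawn here, read from left to right, is a retro-Diels-Alder loss of dinitrogen from the bicyclic adduct of an azine and an alkene.

What is the molecule on the left? It is a bicycle with bridgeheads C5 and C7, joined by three bridges of two atoms each. One bridge is N3 and N8, with a double bond between them. One is N2 and C4, also doubly bonded. The third is a pair of saturated ring carbons, one bearing a methoxy group and the other a formyl group.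

What sits at the reacting atoms? C7 carries a methyl group and is bonded to the methoxy-bearing carbon. C5 carries one hydrogen and is bonded to the formyl-bearing carbon. C4 carries one hydrogen.

What stands on the right? There are two molecules: dinitrogen, made of N3 and N8, and a six-membered ring of five carbons and N2.

Which bonds are new, and which are gone? C7-N3 and N8-C5 break. No two atoms that are apart on the left are bonded on the right. N3-N8 rises to a triple bond. C7-N2 rises to a double bond, C5-C4 rises to a double bond, and C4-N2 drops to a single bond.

Both levels are run on one set of geometries, from B3LYP-D3(BJ)/def2-SVP; the energies are electronic, in the gas phase; reaction energies are differences between the separate, relaxed molecules of the two sides. From B3LYP/def2-SVP to B3LYP-D3(BJ)/def2-SVP this step's reaction energy goes from -37.0 kcal/mol to -31.2 kcal/mol, a shift of +5.8 kcal/mol. Within the class, over 538 counted steps, the median shift is +5.4 kcal/mol, with eight of ten between +4.8 kcal/mol and +5.9 kcal/mol; among those counted, this step lies inside that span. As to a further step of the class, add 5.4 kcal/mol to its reaction energy at B3LYP/def2-SVP to estimate the one at B3LYP-D3(BJ)/def2-SVP, usually to within 0.6 kcal/mol, as far as that span reaches from the median; the margin is on the shift between the two levels alone, not on how accurate either level is. Worked on this step, -37.0 kcal/mol plus 5.4 kcal/mol makes -31.6 kcal/mol; at B3LYP-D3(BJ)/def2-SVP the calculation gives -31.2 kcal/mol, a gap of 0.4 kcal/mol, inside the margin.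

How often such an estimate holds was counted on some computed cases of the class; for further cases it may hold less often.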